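What happens to the bonds in the step `C[C:3](=[O:8])[CH2:9][B:7](c1cccnc1)c1cccnc1>>C[C:3]([O:8][B:7](c1cccnc1)c1cccnc1)=[CH2:9]`, and what barrier does it have? The carbonyl carbon C3 bears a methyl group, the oxygen O8 by a double bond, and the methylene carbon C9. Next to it, C9 bears two hydrogens and the boron atom B7, and B7 also bears two pyridine rings. The step drawn here, read from left to right, is a 1,3-shift of boron from carbon to oxygen in an alpha-boryl ketone.

The reactant `C[C:3](=[O:8])[CH2:9][B:7](c1cccnc1)c1cccnc1` is one neutral molecule with no formal charge on any atom. Each of the two pyridine rings has six atoms, one of them nitrogen. Each ring is joined to B7 through the carbon next but one to that nitrogen. B7 has three bonds, all to carbon, and O8 has one neighbour, C3. The reacting atoms are C3, O8, C9 and B7.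

The new bond B7-O8 forms between boron and the carbonyl oxygen, and B7-C9 breaks. C9-C3 rises to a double bond, and C3-O8 drops to a single bond. No hydrogen changes its place: C9 bears its two hydrogens on both sides of the arrow. The methyl group stays on C3, and both rings stay on B7. The ring nitrogens form no bond in the step as drawn. Reactant and product hold the same atoms, so the two are isomers.

New in the product `[CH2:9]=[C:3](C)[O:8][B:7](c1cccnc1)c1cccnc1` are the oxygen bridge from C3 to B7 and the terminal double bond at C9: O8 now bears two single bonds, and B7 bears O8 and its two rings, again three bonds.

Barriers from the reactant at its lowest located minimum, in electronic energy, in the gas phase, on geometries optimised at B3LYP-D3(BJ)/def2-SVP. This step's barrier reads 11.7 kcal/mol at B3LYP-D3(BJ)/def2-SVP and 13.5 kcal/mol at B3LYP-D3(BJ)/def2-TZVP, a move by +1.8 kcal/mol. Eight of ten of the 50 steps of its class computed alike show a move between +0.7 kcal/mol and +1.7 kcal/mol, with a median of +1.4 kcal/mol: this step lies over the upper end of that span. The barrier at B3LYP-D3(BJ)/def2-SVP with the class's median added came within 0.7 kcal/mol of the barrier at B3LYP-D3(BJ)/def2-TZVP in eight of ten or more of these steps: allow for as much on a next step of the class. This step's own sum, 13.1 kcal/mol, misses its barrier at B3LYP-D3(BJ)/def2-TZVP by 0.4 kcal/mol: within the allowance; that allowance is the span's longer side: a step can lie beyond the nearer end of the span and within the allowance; taken as it is, the barrier at B3LYP-D3(BJ)/def2-SVP misses that at B3LYP-D3(BJ)/def2-TZVP by 1.8 kcal/mol; this step is one of the 50 steps counted.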